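The ring of atoms in which the bonds change is the place to begin, and the first thing to establish is which atoms belong to it: `CC(=O)/[CH:8]=[CH:3]/[CH:7]=[CH2:4].Fc1cc(F)cc([CH:6]=[O:5])c1>>CC(=O)[C@@H:8]1[CH:3]=[CH:7][CH2:4][C@H:6](c2cc(F)cc(F)c2)[O:5]1`. As drawn, from left to right, this step is a hetero-Diels-Alder reaction of a diene with a heterodienophile. Reading the labels, C4-C6 and C8-O5 are the two new bonds. In the drawn product, C6-O5 drops to a single bond, as do C3-C8 and C4-C7, and C7-C3 rises to a double bond. At the saddle point the reacting atoms C4, C7, C3, C8, O5 and C6 form a ring of six atoms, and the structure is endo, with the acetyl carbonyl group s-cis to the reacting double bond beside it.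

The saddle point and the minima on both sides were optimised at B3LYP-D3(BJ)/def2-SVP, and every other level here is a single point on those structures. A careful reader has questions before accepting any barrier. How high is it at the geometry's own level? What do the other levels give on those structures? How much depends on the dispersion term and the basis set? The setting, unless another is named: electronic energy, B3LYP-D3(BJ)/def2-SVP, the gas phase, with a barrier measured from the separated molecules.

The climb at the geometry's own level comes out as a 19.4 kcal/mol barrier at B3LYP-D3(BJ)/def2-SVP in the gas phase, in electronic energy, above the separated molecules. What remains once the dispersion term is taken off the energy? The calculation arrives at a 29.9 kcal/mol barrier at B3LYP/def2-SVP//B3LYP-D3(BJ)/def2-SVP in the gas phase, in electronic energy, above the separated molecules. And with another basis set on the dispersion-corrected functional? That level yields a 23.9 kcal/mol barrier at B3LYP-D3(BJ)/def2-TZVP//B3LYP-D3(BJ)/def2-SVP in the gas phase, in electronic energy, above the separated molecules. What of another functional on the original basis set? Here the climb stands at a 22.0 kcal/mol barrier at ωB97X-D/def2-SVP//B3LYP-D3(BJ)/def2-SVP in the gas phase, in electronic energy, above the separated molecules. Which barrier belongs to the last level, where both names change? It is a 22.5 kcal/mol barrier at M06-2X/6-311+G(d,p)//B3LYP-D3(BJ)/def2-SVP in the gas phase, in electronic energy, above the separated molecules.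

The sceptic also needs to know where the product lies against the separate reactants. The geometry's own level places it at a -20.3 kcal/mol reaction energy at B3LYP-D3(BJ)/def2-SVP in the gas phase, in electronic energy, between the separate, relaxed molecules of the two sides. With the dispersion term taken off, the figure is a -12.3 kcal/mol reaction energy at B3LYP/def2-SVP//B3LYP-D3(BJ)/def2-SVP in the gas phase, in electronic energy, between the separate, relaxed molecules of the two sides. The next two levels bring a -14.0 kcal/mol reaction energy at B3LYP-D3(BJ)/def2-TZVP//B3LYP-D3(BJ)/def2-SVP in the gas phase, in electronic energy, between the separate, relaxed molecules of the two sides and a -27.4 kcal/mol reaction energy at ωB97X-D/def2-SVP//B3LYP-D3(BJ)/def2-SVP in the gas phase, in electronic energy, between the separate, relaxed molecules of the two sides. The last level stands at a -25.0 kcal/mol reaction energy at M06-2X/6-311+G(d,p)//B3LYP-D3(BJ)/def2-SVP in the gas phase, in electronic energy, between the separate, relaxed molecules of the two sides.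

Only now come the differences in the barrier. What share of the number belongs to the dispersion term? At B3LYP-D3(BJ)/def2-SVP, in electronic energy, the D3(BJ) dispersion term lowers the barrier, counted from the separated molecules, by 10.5 kcal/mol. What does the change of basis set amount to? In electronic energy in the gas phase, the change from B3LYP-D3(BJ)/def2-SVP to B3LYP-D3(BJ)/def2-TZVP//B3LYP-D3(BJ)/def2-SVP raises the barrier, counted from the separated molecules, by 4.5 kcal/mol. And the change to the next level? In electronic energy in the gas phase, the change from B3LYP-D3(BJ)/def2-SVP to ωB97X-D/def2-SVP//B3LYP-D3(BJ)/def2-SVP raises the barrier, counted from the separated molecules, by 2.6 kcal/mol. And the last one? In electronic energy in the gas phase, the change from B3LYP-D3(BJ)/def2-SVP to M06-2X/6-311+G(d,p)//B3LYP-D3(BJ)/def2-SVP raises the barrier, counted from the separated molecules, by 3.1 kcal/mol.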